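What happens in `COC(=O)[N-:3]/[N+:1](C)=[N:4]/C.CO[C:2]#[CH:9]>>COC(=O)[N:3]1[N:1](C)[N:4](C)[CH:9]=[C:2]1OC`, how high is the barrier, and what does the transition state look like?

Let us take it the way somebody would who has only the drawings in front of them. On seeing the structures, the forecaster thought that the anionic N3 with its ester group would be the nucleophilic end of a three-nitrogen dipole and that N4 would be the electrophilic end. Before we follow that reasoning further, let us fix the names.

The step drawn here, read from left to right, is a 1,3-dipolar cycloaddition of an azimine to an alkyne.

Partner A is `C/[N:4]=[N+:1](\C)[N-:3]C(=O)OC`, which bears N1, N3 and N4, and partner B is `[CH:9]#[C:2]OC`, which bears C2 and C9.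

Now read the drawings atom by atom. N1 stands in the middle of the three nitrogens, carries a methyl group and has the formal positive charge. N3 has the formal negative charge and carries the ester group, while N4 carries the second methyl group. In the other molecule, C2 carries the methoxy group and C9 carries the hydrogen, with a triple bond between them. Two bonds form, N4-C9 and N3-C2, and a five-membered ring closes. In that ring N1 is joined to N3 and N4 by single bonds, and the link between C2 and C9 is drawn as a double bond.

Go back to the forecaster with those atoms in mind. The forecaster reasoned that the methoxy group on C2 would push electron density onto C9, which should make C9 the nucleophilic carbon and C2 the electrophilic one. The forecaster argued that nucleophile and electrophile would then be paired in both directions. N4-C9 was expected to be the shorter forming bond at the transition state, since it would join the most nucleophilic carbon to the electrophilic nitrogen. N3-C2 was expected to be the longer one, since the ester group should make N3 less nucleophilic and the methoxy-bearing carbon should be more reluctant. The forecaster judged that the transition state would be central, since the ring should still be far from its product geometry. For the height of the barrier, the forecaster reasoned that good donor-acceptor matching would help. It expected the cost of bringing two molecules together and the loss of alkyne linearity to work against that.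

Now you can turn to the calculation, and geometry is the natural place to begin. The saddle point has a single imaginary frequency of 350i cm-1. At this point the calculation has an N4-C9 distance of 2.05 Å at the transition state.

The forecast of 2.15 Å for N4-C9 came out 0.10 Å too long, which counts as a hit.

At the other end of the dipole the optimised structure has an N3-C2 distance of 2.38 Å.

The forecast of 2.40 Å for N3-C2 came out 0.02 Å too long, which counts as a hit.

For a sense of scale, the finished ring has an N4-C9 distance of 1.41 Å at the product end of the path and an N3-C2 distance of 1.45 Å.

Next comes the energy, and one convention needs stating. Unless something else is named, an energy here is a free energy (harmonic, 1 M) at ωB97M-V/def2-TZVP on geometries from B3LYP-D3(BJ)/def2-SVP in the gas phase, and a barrier is counted from the separated molecules.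

Begin with the price of deforming the two molecules: the electronic distortion energy of partner A at B3LYP-D3(BJ)/def2-SVP in the gas phase, 12.9 kcal/mol, is larger than that of partner B, 11.2 kcal/mol. Against that distortion stands an electronic interaction energy of -17.6 kcal/mol between the two distorted partners at the transition state at B3LYP-D3(BJ)/def2-SVP in the gas phase. The 12.9 kcal/mol of electronic energy to distort partner A, the 11.2 kcal/mol of electronic energy to distort partner B and the electronic interaction energy of -17.6 kcal/mol between them add up to the barrier of 6.5 kcal/mol in electronic energy above the separated molecules at B3LYP-D3(BJ)/def2-SVP in the gas phase. Beyond the saddle point lies the product, with a -54.0 kcal/mol reaction energy in free energy (harmonic, 1 M) between the separate, relaxed molecules of the two sides at ωB97M-V/def2-TZVP//B3LYP-D3(BJ)/def2-SVP in the gas phase. Your question was about the climb, and in free energy it comes out as a barrier of 27.1 kcal/mol in free energy (harmonic, 1 M) above the separated molecules at ωB97M-V/def2-TZVP//B3LYP-D3(BJ)/def2-SVP in the gas phase.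

The blind forecast of 22.0 kcal/mol for the barrier in free energy (harmonic, 1 M) above the separated molecules at ωB97M-V/def2-TZVP//B3LYP-D3(BJ)/def2-SVP in the gas phase came out 5.1 kcal/mol too low.

That leaves the look of the transition state, and for this we need bond orders and charges. Charges are IAO charges and bond orders are Wiberg bond orders in the IAO basis, at B3LYP-D3(BJ)/def2-SVP.

Charge has moved between the two molecules: partner B has given up 0.10 e of charge at the transition state, and partner A has taken up 0.10 e of charge at the transition state. Among the bonds that are being made, the saddle point has an N4-C9 bond order of 0.38 at the transition state and an N3-C2 bond order of 0.21. Inside the two molecules themselves, the calculation has an N4-N1 bond order of 1.37, an N1-N3 bond order of 1.17 and a C9-C2 bond order of 2.33. As a single measure of progress, on average the two forming bonds stand at 28% of their change in bond order.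

The blind forecast that the transition state would be central does not hold: the transition state is early.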